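The bonds to be made and broken are read from the labels of `[H]/N=[C:9](/OC(=C)[CH:5]=[O:1])[C:6]#N>>[H]/N=[C:9]1/OC(=C)[CH:5]([C:6]#N)[O:1]1`. Sorted by what happens to the bonds, this step stands with steps that start from one molecule, from two public data sets, recomputed alike, in which likewise a carbon-carbon bond forms, a carbon-oxygen bond forms, a carbon-carbon bond breaks and a carbon-oxygen double bond becomes a single bond. In the steps of one class the same bonds change and the same ones share an atom; the members have at most 10 non-hydrogen atoms. Two bonds form, C5-C6 and C9-O1, while C9-C6 breaks and C5-O1 drops to a single bond. The reactant is one open-chain molecule. C9 carries three substituents: a doubly bonded nitrogen bearing one hydrogen, the cyano group, whose carbon is C6, and an oxygen. That oxygen links C9 to an unlabelled carbon, which bears a terminal methylene group through a double bond and is also bonded to C5. C5 is the carbon of an aldehyde group: it bears one hydrogen and is double-bonded to O1. In the chain, C5 and C9 are separated by the linking oxygen and the unlabelled carbon, so a bond from O1 to C9 closes a ring. The cyano group is attached through C6 to C9 in the reactant and to C5 in the product, and O1 takes the place on C9 that C6 held. The new ring has five members, two of them oxygens. C9 now bears both ring oxygens and the doubly bonded nitrogen, and C5 now bears the cyano group, its hydrogen and a single-bonded O1. Counted from the minimum at the reactant end of the path: electronic energies, gas phase, geometries from B3LYP-D3(BJ)/def2-SVP throughout. Between B3LYP/def2-SVP and B3LYP-D3(BJ)/def2-SVP this step's barrier moves by -0.8 kcal/mol: from 73.1 kcal/mol to 72.3 kcal/mol. In its class, 119 steps computed alike, the same change comes to -0.1 kcal/mol in the median and to between -1.0 kcal/mol and +0.4 kcal/mol in eight of ten: this step lies inside that span. The class's median move is small, -0.1 kcal/mol, so it is the allowance that counts; for a next step of this class computed alike, add the class's median to its barrier at B3LYP/def2-SVP and allow 0.9 kcal/mol either way for the barrier at B3LYP-D3(BJ)/def2-SVP: of the steps counted, eight of ten or more bear that out. This step's own barriers, 73.1 kcal/mol at B3LYP/def2-SVP and 72.3 kcal/mol at B3LYP-D3(BJ)/def2-SVP, differ by 0.8 kcal/mol; adding the median gives 73.0 kcal/mol and leaves 0.7 kcal/mol: within the allowance. This step belongs to the 119 steps counted.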